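How high is the barrier of the step `COC(=O)C[N+:3](=[CH2:6])[O-:2].C[CH:4]=[CH2:1]>>COC(=O)C[N:3]1[CH2:6][C@H:4](C)[CH2:1][O:2]1`, and what does its transition state look like?

The forecaster thought that this step would close its ring in a single event. Let us name what we are looking at before we follow that thought any further.

The step drawn here, read from left to right, is a 1,3-dipolar cycloaddition of a nitrone to an alkene.

Partner A is `[CH2:6]=[N+:3]([O-:2])CC(=O)OC`, which bears O2, N3 and C6, and partner B is `[CH2:1]=[CH:4]C`, which bears C1 and C4.

Look at the drawing with me, atom by atom. On partner A, N3 carries a methylene group that leads on to the ester group, and C6 is a plain methylene end. On partner B, C4 carries the methyl group, and C1 is the methylene end. Two bonds form, C6-C4 and O2-C1, and the product has a ring of five atoms: N3, C6, C4, C1 and O2. C6-N3 drops to a single bond. C4-C1 drops to a single bond as well. Notice the pairing: the carbon of partner A goes to the methyl-bearing carbon of partner B, and O2 goes to the terminal carbon.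

That pairing is where the forecaster's reasoning began. The forecaster reasoned that orbital matching would favour the opposite pairing. It argued that this path would work against the electronics and would also pay for a new bond at the carbon with the methyl group. The forecaster expected a barrier a bit above that of a well-matched pairing. The forecaster expected the methyl group on C4 to hamper C6-C4 somewhat, and it expected O2-C1 to be the more developed of the two. The forecaster concluded that both partial bonds would remain long and that the transition state would be central.

Now let us turn to the calculation and take one question at a time. Start with the frontier orbitals. Partner A brings the HOMO of partner A at -6.3 eV at B3LYP-D3(BJ)/def2-SVP and the LUMO of partner A at -0.9 eV at B3LYP-D3(BJ)/def2-SVP. Partner B brings the HOMO of partner B at -7.0 eV at B3LYP-D3(BJ)/def2-SVP and the LUMO of partner B at 0.4 eV at B3LYP-D3(BJ)/def2-SVP. Set across each other, the gap from the HOMO of partner A to the LUMO of partner B at B3LYP-D3(BJ)/def2-SVP, 6.7 eV, is larger than the gap from the HOMO of partner B to the LUMO of partner A at B3LYP-D3(BJ)/def2-SVP, 6.1 eV.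

Next comes the height of the climb, and for that we must agree on our terms. Here the level is ωB97M-V/def2-TZVP//B3LYP-D3(BJ)/def2-SVP in the gas phase, energies are told in electronic energy and a barrier is measured from the complex of the two partners, save where something else is named. The path runs in one stage. The calculation gives a barrier of 17.4 kcal/mol at ωB97M-V/def2-TZVP//B3LYP-D3(BJ)/def2-SVP in the gas phase, in electronic energy, above the complex of the two partners. The blind forecast of 18.5 kcal/mol for the barrier in electronic energy above the complex of the two partners at ωB97M-V/def2-TZVP//B3LYP-D3(BJ)/def2-SVP in the gas phase turned out 1.1 kcal/mol too high, which counts as a hit. Past the summit comes a -31.3 kcal/mol reaction energy at ωB97M-V/def2-TZVP//B3LYP-D3(BJ)/def2-SVP in the gas phase, in electronic energy, between the minima at the two ends of the path.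

Let us look at the geometry of that summit, one new bond at a time. The optimised structure has a C6-C4 distance of 2.17 Å at the transition state. The forecast of 2.28 Å for C6-C4 turned out 0.11 Å too long, which counts as a hit. On the oxygen side, the same structure shows an O2-C1 distance of 2.15 Å. The forecast of 2.12 Å for O2-C1 turned out 0.03 Å too short, which counts as a hit. For scale, the finished ring has a C6-C4 distance of 1.55 Å at the product end of the path and an O2-C1 distance of 1.43 Å.

Distances are one view of the bonding, and electrons give us another. By bond order is meant the Wiberg bond order in the IAO basis, by charge the IAO charge, at B3LYP-D3(BJ)/def2-SVP. The two new links show C6-C4 with a bond order of 0.39 at the transition state and O2-C1 with a bond order of 0.34. Among the bonds already present, the structure has C6-N3 with a bond order of 1.35, C4-C1 with a bond order of 1.54 and N3-O2 with a bond order of 1.22.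

The four atoms at the ends of the new links deserve a look too, each beside its own starting value. For the carbon of partner A, the calculation pairs C6 with a charge of -0.25 e at the reactant end of the path with C6 with a charge of -0.19 e at the transition state. For the oxygen, it pairs O2 with a charge of -0.50 e at the reactant end of the path with O2 with a charge of -0.43 e at the transition state. On partner B, the methyl-bearing carbon is C4 with a charge of -0.12 e at the reactant end of the path, set beside C4 with a charge of -0.16 e at the transition state. The terminal carbon is C1 with a charge of -0.31 e at the reactant end of the path, set beside C1 with a charge of -0.23 e at the transition state.

Now we can ask how far the bonding has travelled. C6-C4 has covered 40% of the way to its product bond order, and O2-C1 has covered 35% of the way to its product bond order. On average the two forming bonds stand at 38% of their change in bond order. The calculation also assigns the structure a synchronicity of 0.93 at the transition state.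

That brings us to the look of the transition state: the blind forecast that the transition state would be central does not hold: the transition state is early.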